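What has to be made and broken in `C1CC[CH:8]=[N+:3]([O-:1])C1.C/[CH:4]=[N:5]/C>>C[C@H:4]1[C@H:8]2CCCC[N:3]2[O:1][N:5]1C`? C8-C4 forms, a new bond between the two carbons that are drawn double-bonded to nitrogen. O1-N5 forms as well, joining the negatively charged oxygen of `[O-:1][N+:3]1=[CH:8]CCCC1` to the imine nitrogen of `C/[CH:4]=[N:5]/C`. C8-N3 drops to a single bond, and C4-N5 drops to a single bond. As drawn, from left to right, this step is a 1,3-dipolar cycloaddition of a nitrone to an imine. This way round is one of two ways in which these two partners could add; calculation alone does not settle which way such partners take in an experiment.

The saddle point in question has the endo shape. How high is it? The word barrier alone leaves that open: which kind of energy is meant, counted from where, by which method, in which surroundings? Each choice has to be fixed before a figure can mean anything. A convention comes in here: energies are given in electronic energy at ωB97M-V/def2-TZVP//B3LYP-D3(BJ)/def2-SVP in the gas phase and a barrier is counted from the separated molecules, unless something else is named. With those choices the calculation arrives at a 23.5 kcal/mol barrier at ωB97M-V/def2-TZVP//B3LYP-D3(BJ)/def2-SVP in the gas phase, in electronic energy, above the separated molecules.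

What happens once vibrations enter? With zero-point energy the count comes to a 25.5 kcal/mol barrier at ωB97M-V/def2-TZVP//B3LYP-D3(BJ)/def2-SVP in the gas phase, in electronic energy with zero-point energy, above the separated molecules. The enthalpy of activation is the difference in enthalpy between the transition state and the separated molecules, the heat that must be supplied at constant pressure to reach that point. For this saddle point the calculation has a 24.5 kcal/mol barrier at ωB97M-V/def2-TZVP//B3LYP-D3(BJ)/def2-SVP in the gas phase, in enthalpy, above the separated molecules. Free energy comes next, with a 39.0 kcal/mol barrier at ωB97M-V/def2-TZVP//B3LYP-D3(BJ)/def2-SVP in the gas phase, in free energy (harmonic, 1 atm), above the separated molecules. Treating the low modes another way leaves a 39.2 kcal/mol barrier at ωB97M-V/def2-TZVP//B3LYP-D3(BJ)/def2-SVP in the gas phase, in free energy (low modes after Grimme, 1 atm), above the separated molecules. What does the standard state do? Changing it brings a 37.1 kcal/mol barrier at ωB97M-V/def2-TZVP//B3LYP-D3(BJ)/def2-SVP in the gas phase, in free energy (harmonic, 1 M), above the separated molecules. The low-mode version of that count is a 37.3 kcal/mol barrier at ωB97M-V/def2-TZVP//B3LYP-D3(BJ)/def2-SVP in the gas phase, in free energy (low modes after Grimme, 1 M), above the separated molecules.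

How does the same exchange look at the level that produced the geometries? At B3LYP-D3(BJ)/def2-SVP in the gas phase, electronic energy with zero-point energy in place of electronic energy raises the barrier, counted from the separated molecules, by 2.0 kcal/mol. Next to that, at B3LYP-D3(BJ)/def2-SVP in the gas phase, free energy (harmonic, 1 atm) in place of electronic energy raises the barrier, counted from the separated molecules, by 15.5 kcal/mol.

Now keep the geometries and ask what the method alone does. With the saddle point and the minima on both sides kept as optimised at B3LYP-D3(BJ)/def2-SVP, the barrier in electronic energy above the separated molecules in the gas phase comes to 17.1 kcal/mol at B3LYP-D3(BJ)/def2-SVP, 17.3 kcal/mol at B3LYP-D3(BJ)/6-31G(d), 22.9 kcal/mol at M06-2X/6-311+G(d,p), 19.5 kcal/mol at M06-2X/6-31G(d) and 23.5 kcal/mol at ωB97M-V/def2-TZVP. Each of these needs a reference, and the geometries supply one. Set against B3LYP-D3(BJ)/def2-SVP, B3LYP-D3(BJ)/6-31G(d)//B3LYP-D3(BJ)/def2-SVP moves the barrier, counted from the separated molecules, by 0.2 kcal/mol: the two values count as about the same; both barriers are in electronic energy in the gas phase. Next, set against B3LYP-D3(BJ)/def2-SVP, M06-2X/6-31G(d)//B3LYP-D3(BJ)/def2-SVP raises the barrier, counted from the separated molecules, by 2.4 kcal/mol; both barriers are in electronic energy in the gas phase. The remaining comparison is this: set against B3LYP-D3(BJ)/def2-SVP, M06-2X/6-311+G(d,p)//B3LYP-D3(BJ)/def2-SVP raises the barrier, counted from the separated molecules, by 5.8 kcal/mol; both barriers are in electronic energy in the gas phase.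

What do surroundings do to the count? The barrier, counted from the separated molecules, rises by 2.9 kcal/mol on the way from the gas phase into a conductor-like polarizable continuum model of acetonitrile, at B3LYP-D3(BJ)/def2-SVP, in electronic energy. Beside that, the barrier, counted from the separated molecules, rises by 2.3 kcal/mol on the way from the gas phase into the SMD (solvation model based on density) continuum model of acetonitrile, at B3LYP-D3(BJ)/def2-SVP, in electronic energy. For the other solvent, the barrier, counted from the separated molecules, rises by 1.6 kcal/mol on the way from the gas phase into a conductor-like polarizable continuum model of toluene, at B3LYP-D3(BJ)/def2-SVP, in electronic energy. A second model of it answers too: the barrier, counted from the separated molecules, rises by 2.1 kcal/mol on the way from the gas phase into the SMD (solvation model based on density) continuum model of toluene, at B3LYP-D3(BJ)/def2-SVP, in electronic energy.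

Where does the step lead? The step has an 8.0 kcal/mol reaction energy at ωB97M-V/def2-TZVP//B3LYP-D3(BJ)/def2-SVP in the gas phase, in electronic energy, between the minima at the two ends of the path. It also has a 14.1 kcal/mol reaction energy at B3LYP-D3(BJ)/def2-SVP in the gas phase, in electronic energy, between the minima at the two ends of the path.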